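`CC(=O)[N-:2][N+:8](C)=[CH2:7].CCC[CH:9]=[CH2:6]>>CCC[C@H:9]1[N:2](C(C)=O)[N:8](C)[CH2:7][CH2:6]1`

`CC(=O)[N-:2][N+:8](C)=[CH2:7].C1CC1[CH:9]=[CH2:6]>>CC(=O)[N:2]1[N:8](C)[CH2:7][CH2:6][C@@H:9]1C1CC1`

The two reactions drawn here belong to one class: read from left to right, each is a 1,3-dipolar cycloaddition of an azomethine imine to an alkene.

Same dipole in the propyl member and the cyclopropyl member: a three-atom chain C7-N8-N2. C7 is a methylene end, double-bonded to N8, which carries a methyl group and the formal positive charge; N2 carries the formal negative charge and an acetyl group. The alkene partner is terminal in both, with C6 as its methylene end and C9 as the carbon bearing the substituent. Two new bonds form, C7-C6 and N2-C9. Nothing breaks outright: C7-N8 drops to a single bond, and so does C6-C9. The formal charges on N8 and N2 are gone in the drawn products. The one group that is changed sits directly on C9, an atom that takes on the new N2-C9 bond: a propyl chain in the propyl member, a cyclopropyl ring in the cyclopropyl member. Each product is a neutral saturated five-membered ring of three carbons and two adjacent nitrogens. One ring nitrogen holds the methyl group, the other holds the acetyl group, and the changed group stands on the ring carbon next to the acetyl-bearing nitrogen.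

The zero of both barriers is the separated molecules; the level and the medium stay the same throughout: B3LYP-D3(BJ)/def2-SVP, in the gas phase; gaps of 1.0 kcal/mol or less are left uncalled; one set of geometries, from B3LYP-D3(BJ)/def2-SVP, serves both kinds of energy, and the harmonic frequencies come from there too; a free energy here means 298.15 K and an ideal gas at 1 atm for every molecule; two freely moving molecules have become one body at the saddle point, which trades translation and rotation for vibration, and the free energy counts this trade where the electronic energy does not.

The propyl member's barrier stands at 6.5 kcal/mol and the cyclopropyl member's at 5.7 kcal/mol in electronic energy; at 0.8 kcal/mol apart the two are too close to call.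

In free energy, the propyl member has a barrier of 21.2 kcal/mol and the cyclopropyl member one of 19.8 kcal/mol: the two lie 1.4 kcal/mol apart, and the cyclopropyl member has the lower barrier.

The barriers move by +14.7 kcal/mol for the propyl member and by +14.1 kcal/mol for the cyclopropyl member between electronic energy and free energy; the gap between the two, counted as the cyclopropyl member's barrier less the propyl member's, changes from -0.8 kcal/mol to -1.4 kcal/mol, by 0.6 kcal/mol.

Among 66 counted pairs that 96 reactions of the class form, 15.1 kcal/mol is the median size of a barrier's move and 0.5 kcal/mol that of a gap's; eight of ten gaps move by 1.0 kcal/mol or less; where the gap is called in electronic energy, in 42 pairs, the order holds in free energy in 38, turns in none and is too close to call in 4; this pair is one of those counted.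

For a further pair of this class, the gap in free energy is usually found within 1.0 kcal/mol of the gap in electronic energy; the barriers themselves move at least twice as far: 15.1 kcal/mol in the median against 0.5 kcal/mol; none of these numbers says how accurate the harmonic treatment is.

The gap of this pair moves by 0.6 kcal/mol, which lies within the 1.0 kcal/mol that covers eight cases of ten; the order of the two is too close to call in electronic energy and called in free energy, with the cyclopropyl member the lower.

How often such an estimate holds was counted on some computed cases of the class; for further cases it may hold less often.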